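`CC/[CH:9]=[N+:6](/C)[O-:7].C[CH:8]=[CH2:2]>>CC[C@@H:9]1[N:6](C)[O:7][CH2:2][C@@H:8]1C`

`CC/[CH:9]=[N+:6](/C)[O-:7].CO[CH:8]=[CH2:2]>>CC[C@H:9]1[N:6](C)[O:7][CH2:2][C@H:8]1OC`

The two reactions drawn here belong to one class: read from left to right, each is a 1,3-dipolar cycloaddition of a nitrone to an alkene.

The single change between the two structures stands on C8 of the alkene: the methyl member carries a methyl group there, and the methoxy member carries a methoxy group, attached to C8 through its oxygen. The nitrone is the same molecule in both members. Its C9 bears an ethyl group and a hydrogen and is double-bonded to N6; N6 bears a methyl group and O7, with a formal positive charge on N6 and a formal negative charge on O7. In each alkene, C8 is double-bonded to C2, a methylene end. In both members two bonds form: C9-C8 joins the nitrone carbon to the substituted alkene carbon, and O7-C2 joins the nitrone oxygen to the methylene end. C9-N6 drops to a single bond, and C8-C2 drops to a single bond. C8 thus takes up a new bond, and the varied group sits directly on that reacting atom. Each product is an isoxazolidine, a saturated five-membered ring of O7, N6, C9, C8 and C2, with the methyl group on N6, the ethyl group on C9 and the varied group on C8.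

Which barrier is the lower is said only for gaps over 1.0 kcal/mol; both members' barriers are counted from the separated molecules; one set of geometries, from the gas phase, serves both media; the numbers compared are electronic energies at B3LYP-D3(BJ)/def2-SVP. Each member's transition state is the exo one; the endo paths are not compared here.

The methyl member's barrier stands at 12.7 kcal/mol and the methoxy member's at 17.5 kcal/mol in the gas phase; between the two lies a gap of 4.8 kcal/mol, the methyl member being the lower.

In a conductor-like polarizable continuum model of toluene one finds a barrier of 14.2 kcal/mol for the methyl member and of 19.2 kcal/mol for the methoxy member; the methyl member's is the lower by 5.0 kcal/mol.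

The change from the gas phase to the conductor-like model of toluene moves the methyl member's barrier by +1.5 kcal/mol and the methoxy member's by +1.7 kcal/mol: the gap (the methoxy member's barrier less the methyl member's) goes from +4.8 kcal/mol to +5.0 kcal/mol and so moves by 0.2 kcal/mol.

Across 348 counted pairs of 443 reactions in this class, a gap moves by 0.3 kcal/mol in the median where a barrier moves by 1.7 kcal/mol (sizes alone), and by 0.5 kcal/mol or less in eight pairs of ten; the order that is called in the gas phase, in 252 pairs, stands in the conductor-like model of toluene in 236, is turned round in none and is too close to call in 16; this pair is among those counted.

As for a further pair of this class, take the gap in the gas phase as the estimate of the gap in the conductor-like model of toluene, usually to within 0.5 kcal/mol; a single barrier is another matter: its median move, 1.7 kcal/mol, is at least twice the gap's, 0.3 kcal/mol; these numbers are on the change of medium alone, not on how true the continuum model is.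

This pair's own move of the gap, 0.2 kcal/mol, lies within the 0.5 kcal/mol that covers eight cases of ten; the pair's order holds: the methyl member has the lower barrier in the gas phase and in the conductor-like model of toluene.

How often such an estimate holds was counted on some computed cases of the class; for further cases it may hold less often.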